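`[CH:5]#[N+:3][S-:9].C[C:2](C)=[CH:6]C1CC1>>C[C:2]1(C)[S:9][N:3]=[CH:5][C@H:6]1C1CC1`

`FC(F)[C:5]#[N+:3][S-:9].C[C:2](C)=[CH:6]C1CC1>>C[C:2]1(C)[S:9][N:3]=[C:5](C(F)F)[C@H:6]1C1CC1`

One class holds both reactions shown: taken from left to right as drawn, either one is a 1,3-dipolar cycloaddition of a nitrile sulfide to an alkene.

The single change between the two reactions lies at C5: the hydrogen member bears a hydrogen atom on this carbon, the difluoromethyl member a difluoromethyl group, on the left-hand side and on the right-hand side alike. On the left-hand side of each reaction stand two separate molecules. One is the nitrile sulfide, an open chain of C5, N3 and S9, with a triple bond between C5 and N3, a positive formal charge on N3 and a negative one on S9. The other is an alkene with a double bond between C2 and C6; C2 carries two methyl groups, C6 a hydrogen atom and a cyclopropyl ring. On the right-hand side stands one molecule in each case, with a five-membered ring of C2, S9, N3, C5 and C6 and no formal charges. Two bonds are new, C5-C6 and S9-C2, and they close this ring. No link between two atoms is lost: C6-C2 drops to a single bond, and C5-N3, triple on the left-hand side, is a double bond on the right-hand side. On the right-hand side C6 is a stereocentre, drawn with one configuration. The changed group stands directly on an atom whose bonds change: C5 belongs to the new bond C5-C6 and to C5-N3. In the difluoromethyl member the two fluorine atoms sit on the carbon attached to C5, one atom removed from it.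

The four reaction energies are electronic energies, computed for the gas phase; right-hand side less left-hand side, taken between the separate, relaxed molecules of the two sides: that is either member's reaction energy; lower means more negative or less positive, and a lower member is named only where the two differ by more than 1.0 kcal/mol; the same structures, those optimised at B3LYP-D3(BJ)/def2-SVP, are used at both levels. Taken at M06-2X/def2-TZVP, the reaction energy is -46.7 kcal/mol in the hydrogen member's case and -55.0 kcal/mol in the difluoromethyl member's; the difference comes to 8.3 kcal/mol, and the lower value belongs to the difluoromethyl member. At ωB97M-V/def2-TZVP the hydrogen member shows a reaction energy of -52.2 kcal/mol, the difluoromethyl member one of -60.9 kcal/mol; the difluoromethyl member's reaction energy is the lower of the two, by 8.7 kcal/mol. Run the difluoromethyl member's reaction forwards and the hydrogen member's backwards, on paper: the energy of that exchange is the difluoromethyl member's reaction energy less the hydrogen member's. From M06-2X/def2-TZVP to ωB97M-V/def2-TZVP, -5.5 kcal/mol is the shift of the hydrogen member's reaction energy and -5.9 kcal/mol that of the difluoromethyl member's; that takes the difference from -8.3 kcal/mol to -8.7 kcal/mol: a change of 0.4 kcal/mol. In this class, where 1,143 pairs of 638 reactions are counted, by size, reaction energies shift by 6.0 kcal/mol in the median and differences change by 0.4 kcal/mol; eight in ten differences change by no more than 0.8 kcal/mol; a lower member can be named at M06-2X/def2-TZVP in 896 pairs: at ωB97M-V/def2-TZVP the same member is lower in 829, the other in none, and the call is too close in 67; this pair is one of the pairs counted for the class. If a pair is a new one of this class, the difference at M06-2X/def2-TZVP serves as the estimate at ωB97M-V/def2-TZVP, to within 0.8 kcal/mol eight times out of ten; the ranking is kept in 829 of 896 ranked pairs; one reaction energy alone shifts by 6.0 kcal/mol in the median, at least double the 0.4 kcal/mol of a difference; the 0.8 kcal/mol reflects how the differences scatter, not how accurate either level is. The rule, applied to this pair, misses by 0.4 kcal/mol, within the 0.8 kcal/mol allowed; and the difluoromethyl member keeps the lower reaction energy from M06-2X/def2-TZVP to ωB97M-V/def2-TZVP.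

How often such an estimate holds was counted on some computed cases of the class; for further cases it may hold less often.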